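`Cl[C@H:2]1[CH2:3][C@H:4]2[CH:8]=[CH:5][C@@H:1]1[CH:10]=[CH:9]2`

Two bonds have to break, C4-C3 and C1-C2, and the reaction as drawn is `Cl[C@H:2]1[CH2:3][C@H:4]2[CH:8]=[CH:5][C@@H:1]1[CH:10]=[CH:9]2>>Cl[CH:2]=[CH2:3].[cH:4]1[cH:8][cH:5][cH:1][cH:10][cH:9]1`. The step drawn here, read from left to right, is a retro-Diels-Alder loss of an alkene from a bicyclooctadiene to an arene. The left side is a single molecule, a bicyclooctadiene with a chlorine on C2. C1 and C4 are its bridgehead carbons, each with one hydrogen, and three bridges run between them: C2-C3, C8-C5 and C10-C9. C8-C5 and C10-C9 are drawn as double bonds, and C2-C3 is drawn as a single bond. C2 bears the chlorine and one hydrogen, C3 bears two hydrogens, and each of C5, C8, C9 and C10 carries one hydrogen. The right side has two molecules. Chloroethene is made of C2 and C3, and C2-C3 rises to a double bond. Benzene is built from C1, C4 and the four alkene carbons. No new bond joins two atoms that were apart on the left. Each reaction energy is taken between the separate, relaxed molecules of the two sides; only the level of the energy changes: the geometries are those of B3LYP-D3(BJ)/def2-SVP; the comparison is of electronic energies in the gas phase. From B3LYP-D3(BJ)/def2-SVP to ωB97M-V/def2-TZVP this step's reaction energy goes from -3.6 kcal/mol to 0.9 kcal/mol: a shift of +4.5 kcal/mol; the reaction energy's sign turns between the two levels. In this class, with 149 steps counted, shifts run from +2.4 kcal/mol to +5.3 kcal/mol in eight cases of ten, with a median of +3.6 kcal/mol; this step is among those counted and lies inside that span. Given a further step of the class, add 3.6 kcal/mol to the value at B3LYP-D3(BJ)/def2-SVP, and the result estimates its reaction energy at ωB97M-V/def2-TZVP, with a margin of 1.7 kcal/mol (how far the span above reaches from its median); that margin is on the change of level alone. For this step the rule yields -3.6 kcal/mol plus 3.6 kcal/mol, that is 0.0 kcal/mol, where ωB97M-V/def2-TZVP gives 0.9 kcal/mol, 0.9 kcal/mol away, inside the margin.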